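`C[N+:6]([B-:1](F)(F)[CH2:8][C:5](c1cccc(Cl)c1)=[CH2:3])=[CH2:9]`

C3-C9 has to be made and C8-B1 has to be broken to get across `C[N+:6]([B-:1](F)(F)[CH2:8][C:5](c1cccc(Cl)c1)=[CH2:3])=[CH2:9]>>C[N:6]([B:1](F)F)[CH2:9][CH2:3][C:5](c1cccc(Cl)c1)=[CH2:8]`. The step drawn here, read from left to right, is a transfer of the allyl group from boron to the imine carbon within the adduct of an allylborane with an imine, over a ring of six, giving an aminoborane.

The reactant on the left is one molecule with two formal charges, plus on N6 and minus on B1. N6 and C9 are joined by a carbon-nitrogen double bond, the imine part, with C9 as a bare methylene end, and a methyl group sits on N6. B1 holds two fluorines and, through C8, the allyl group. That allyl group runs from the methylene carbon C8 to C5 and on to the methylene end C3, with C3 and C5 double-bonded. C5 also bears a chlorophenyl ring, its chlorine standing meta to the point of attachment.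

The product on the right is again one molecule, now with no formal charge on any atom. The new C3-C9 bond ties the old imine carbon to the terminal carbon of the allyl group, and C8 no longer has a bond to boron. N6-C9 drops to a single bond. C3-C5 drops to a single bond, and C5-C8 rises to a double bond. Read along the chain, the product runs from N6 through C9 and C3 to C5, with C8 as the new methylene end on C5.

Geometries, harmonic frequencies and energies are all computed at B3LYP-D3(BJ)/def2-SVP in the gas phase; a reaction energy here is the product side's energy less the reactant side's, taken between the reactant and the product, each at its lowest located minimum; the class is one in which one molecule becomes another. This step's reaction energy: -24.8 kcal/mol in electronic energy, -22.8 kcal/mol with zero-point energy; the correction is +2.0 kcal/mol. With the count of molecules unchanged no vibration is won from free motion or lost to it; each vibration holds zero-point energy even at absolute zero, and the correction comes from how stiff the vibrations are on either side. Taking every class together, over 17,607 computed steps in which one molecule becomes another, none larger than 26 non-hydrogen atoms, the corrections have 0.0 kcal/mol as their median, and four in five of them lie from -0.9 kcal/mol to +1.9 kcal/mol; so the rule by the count of molecules reads, for a step of no known class: its electronic reaction energy unchanged, with 1.9 kcal/mol as the margin. Within the class, over 192 counted steps, the correction has its median at +1.8 kcal/mol; +1.5 kcal/mol to +2.1 kcal/mol holds four of five; this step's own correction lies inside that range. To estimate the reaction energy with zero-point energy of a further step of this class, add 1.8 kcal/mol to its electronic reaction energy and allow a margin of 0.3 kcal/mol (how far that range reaches from its median: at least four in five of the counted steps stay within that margin); the two margins come from how far the corrections scatter; the error of the level itself is in neither. Worked on this step, the rule by the count of molecules keeps -24.8 kcal/mol; the calculation has -22.8 kcal/mol; the two lie 2.0 kcal/mol apart, outside the count's margin of 1.9 kcal/mol. By the class's rule the estimate is -24.8 kcal/mol plus 1.8 kcal/mol, or -23.0 kcal/mol: a gap of 0.2 kcal/mol to the computed -22.8 kcal/mol, inside that rule's margin of 0.3 kcal/mol; here the class's rule comes nearer.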